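On seeing `C1[C@H](Cc2[cH:9][cH:1][c:7](OCC)c(c2)OC)ON=C1c1cccc2c1cccc2.[CH3:3]>>[C@H]1(CC2=[CH:9][C@H:1]([CH3:3])[C:7](C(=C2)OC)OCC)CC(c2c3c(cccc3)ccc2)=NO1`, the forecaster thought that the ring would pay for the new bond C1-C3. The drawing shows an addition of a small carbon radical to a ring carbon of a six-membered aromatic ring. As drawn, C1 carries a hydrogen and lies between C9 and C7, and C7 bears the ethoxy group. The methoxy group sits on the ring carbon next to C7, and the side chain with the naphthyl-bearing isoxazoline hangs from the ring carbon next to C9. In the product C1 holds both its hydrogen and the methyl group, and the unpaired electron is drawn on C7.

The forecaster reasoned that the gain of a new carbon-carbon bond would be partly offset by the lost aromatic stabilization. The forecaster inferred an early transition state with C1 only slightly pyramidalized and the methyl radical nearly planar. It assumed addition to a simple benzene ring as the yardstick for the barrier. The forecaster argued that the ethoxy group on C7 would stabilize the developing radical by lone-pair donation. The second alkoxy group and the alkyl chain should make the ring richer in electrons. The forecaster judged these effects to be small but mildly favorable because it pictured the methyl radical as close to neutral in polarity. The naphthyl and isoxazoline portion was thought to be too remote from C1 to add much. The forecaster concluded that the barrier would lie slightly below that of benzene. It expected C1-C3 to be long at the transition state, as in early radical additions to aromatic rings.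

In what comes next, barriers count from the isolated molecules, as gas-phase electronic energy. Both energies and geometries were produced by a neural network potential named OrbMol v2. For the step as a whole the calculation arrives at a reaction energy of -14.8 kcal/mol, between the separated, relaxed molecules of both sides. The addition itself has a 9.2 kcal/mol barrier. The blind forecast of 7.0 kcal/mol for the barrier lies 2.2 kcal/mol under the calculated value. A single initial conformer underlies the barrier.

The geometry comes next, beginning with the two ring bonds at C1. The reactant has a C7-C1 distance of 1.38 Å in the path's first minimum and a C1-C9 distance of 1.39 Å in the path's first minimum. The transition state shows C7-C1 at 1.41 Å in the transition structure and a C1-C9 distance of 1.42 Å at the saddle. The product shows C7-C1 of length 1.50 Å at the path's product end, a C1-C9 distance of 1.50 Å at the path's product end and a C1-C3 distance of 1.55 Å at the end of the path. The optimised saddle point has C1-C3 measuring 2.16 Å in the transition state. The forecast of 2.30 Å for C1-C3 is 0.14 Å longer than the calculated value. The potential was trained to match ωB97M-V/def2-TZVPD. A correction fitted to DFT on similar steps raised the energy of the separated reactants by four tenths of a kcal/mol.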